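Start with what is drawn. The ketene `C[CH:3]=[C:6]=O` has a methyl group and one hydrogen on C3, and C3 is double-bonded to C6, which carries the ketene oxygen. The aldehyde `COC(=O)OC[CH:8]=[O:4]` has one hydrogen and a methylene group on C8, and that methylene carries the oxygen of a methyl carbonate. C8 is double-bonded to O4. In the step, C3-C8 forms and C6-O4 forms. C3-C6 drops to a single bond, and so does C8-O4. The product is drawn with a four-membered lactone ring.

Before any numbers, here is how a forecaster who saw only the structures would reason. The forecaster pictured C3 attacking C8 with O4 closing onto C6. The forecaster reasoned that the methyl group should make C3 a little more nucleophilic. It reasoned that the carbonate-bearing methylene should make C8 a little more electrophilic. The forecaster judged that neither effect would be large. With no Lewis acid or base in the scheme, the barrier should be close to that of other uncatalysed ketene additions to carbonyl groups. The forecaster reasoned that swapping two pi bonds for two sigma bonds should release energy. It expected the four-membered ring to give part of that back. It expected the step to end downhill all the same.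

Now for the calculation. Energies are given in electronic energy at ωB97M-V/def2-TZVP//B3LYP-D3(BJ)/def2-SVP in the gas phase, unless something else is named, and a barrier is counted from the separated molecules. For the climb to the saddle point, the calculation has a barrier in electronic energy above the separated molecules at ωB97M-V/def2-TZVP//B3LYP-D3(BJ)/def2-SVP in the gas phase that comes to 21.5 kcal/mol. The blind forecast of 27.0 kcal/mol for the barrier in electronic energy above the separated molecules at ωB97M-V/def2-TZVP//B3LYP-D3(BJ)/def2-SVP in the gas phase lies 5.5 kcal/mol over the calculated value. Between the two ends of the step stands a reaction energy in electronic energy between the separate, relaxed molecules of the two sides at ωB97M-V/def2-TZVP//B3LYP-D3(BJ)/def2-SVP in the gas phase that comes to -36.1 kcal/mol. As for the balance of the whole step, the blind forecast of -24.0 kcal/mol for the reaction energy in electronic energy between the separate, relaxed molecules of the two sides at ωB97M-V/def2-TZVP//B3LYP-D3(BJ)/def2-SVP in the gas phase lies 12.1 kcal/mol over the calculated value.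

That first barrier is only one way of quoting this saddle point. Zero-point energy is the vibrational energy that a molecule keeps even at absolute zero. With that term in, the same saddle point carries a barrier in electronic energy with zero-point energy above the separated molecules at ωB97M-V/def2-TZVP//B3LYP-D3(BJ)/def2-SVP in the gas phase that comes to 23.2 kcal/mol. Enthalpy is the next kind, with a barrier in enthalpy above the separated molecules at ωB97M-V/def2-TZVP//B3LYP-D3(BJ)/def2-SVP in the gas phase that comes to 22.5 kcal/mol. The harmonic treatment gives a barrier in free energy (harmonic, 1 atm) above the separated molecules at ωB97M-V/def2-TZVP//B3LYP-D3(BJ)/def2-SVP in the gas phase that comes to 35.4 kcal/mol. Handling the low modes the other way gives a barrier in free energy (low modes after Grimme, 1 atm) above the separated molecules at ωB97M-V/def2-TZVP//B3LYP-D3(BJ)/def2-SVP in the gas phase that comes to 36.3 kcal/mol. The other standard state goes with a barrier in free energy (harmonic, 1 M) above the separated molecules at ωB97M-V/def2-TZVP//B3LYP-D3(BJ)/def2-SVP in the gas phase that comes to 33.5 kcal/mol. Its low-mode version is a barrier in free energy (low modes after Grimme, 1 M) above the separated molecules at ωB97M-V/def2-TZVP//B3LYP-D3(BJ)/def2-SVP in the gas phase that comes to 34.4 kcal/mol.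

So far every count has begun at the separated molecules. A second starting point gives a barrier in electronic energy above the complex of the two partners at ωB97M-V/def2-TZVP//B3LYP-D3(BJ)/def2-SVP in the gas phase that comes to 25.0 kcal/mol. The matching free-energy figure is a barrier in free energy (harmonic, 1 M) above the complex of the two partners at ωB97M-V/def2-TZVP//B3LYP-D3(BJ)/def2-SVP in the gas phase that comes to 29.2 kcal/mol.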